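At the reactant end of the path stand the two partners, the nitrone `[O-][N+]1=CCCC1` and the alkene `CC(C)=CC(F)(F)F`. With the reacting atoms labelled, the reaction as drawn is `C1C[N+:7]([O-:6])=[CH:1]C1.C[C:9](C)=[CH:8]C(F)(F)F>>C[C:9]1(C)[C@H:1]2CCC[N:7]2[O:6][C@H:8]1C(F)(F)F`. As drawn, from left to right, this step is a 1,3-dipolar cycloaddition of a nitrone to an alkene.

The drawing can be read atom by atom. In the nitrone, C1 is a ring carbon joined to N7 by a double bond and bearing one hydrogen. N7 carries a formal positive charge and is bonded to O6, which carries a formal negative charge. Three methylene carbons complete the ring, which has five atoms. In the alkene, a double bond joins C9 and C8. C9 bears two methyl groups, and C8 bears one hydrogen and the trifluoromethyl group.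

Two bonds form, C1-C9 and O6-C8. C1-N7 drops to a single bond, and C9-C8 drops to a single bond. O6-N7 is drawn as a single bond on both sides of the reaction. In the product as drawn, the formal charges are gone, and the atoms C1, C9, C8, O6 and N7 close a new ring beside the old one. Both methyl groups remain on C9, and the trifluoromethyl group remains on C8. The transition state of this path is endo, with the trifluoromethyl group as the reference group, and its reacting atoms form a ring of five atoms.

The structures alone give no energies, so the calculation has to supply them. What follows is electronic energy at B3LYP-D3(BJ)/def2-SVP in the gas phase, with each barrier counted from the complex of the two partners, wherever nothing else is named. The bond orders are of Wiberg's kind, in the IAO basis and the charges are IAO charges. The path runs in one stage.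

Where does the transition state lie? In the calculation, the transition state is reached at 57% of the stretch of the path in which the bonds change. What are the energy there and the distances C1-C9 and O6-C8? On the computed path, at 57% of the stretch of the path in which the bonds change, the electronic energy at B3LYP-D3(BJ)/def2-SVP in the gas phase is 20.4 kcal/mol above the complex of the two partners, with C1-C9 at 2.12 Å (bond order 0.45), O6-C8 at 2.02 Å (0.40). The path's own barrier is a 20.4 kcal/mol barrier above the complex of the two partners, in electronic energy at B3LYP-D3(BJ)/def2-SVP in the gas phase. Beside it the calculation places a 23.4 kcal/mol barrier above the complex of the two partners, in electronic energy at ωB97M-V/def2-TZVP//B3LYP-D3(BJ)/def2-SVP in the gas phase.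

How far have the bond changes come at the transition state? Judged by how far the bond changes have come at the transition state, 45% on average (under 40% early, over 60% late), the transition state is central; the per cent of the stretch says where it lies on the way, which is another measure.

Past the transition state the bonds to look at are C1-C9 and O6-C8: at 99% of the stretch of the path in which the bonds change, the electronic energy at B3LYP-D3(BJ)/def2-SVP in the gas phase is 3.5 kcal/mol below the complex of the two partners, with C1-C9 at 1.65 Å (bond order 0.90), O6-C8 at 1.53 Å (0.89). At 99% of that stretch the path is not yet at its end: the energy there lies 7.7 kcal/mol above the minimum at the product end of the path. The calculation finds a reaction energy of -11.2 kcal/mol between the minima at the two ends of the path, in electronic energy at B3LYP-D3(BJ)/def2-SVP in the gas phase.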